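The first reaction is `[H]/[N:11]=[CH:7]/[C:14](C)=[CH:6]/N.[H][H]>>C/[C:14](=[CH:7]/[NH2:11])[CH2:6]N`, and the second reaction is `O[C:4](O)=[O:12].N/[CH:2]=[CH:10]\O>>N[C@@H:2]1[O:12][C:4](O)(O)[C@@H:10]1O`. Each drawing carries its own atom labels, and each label below belongs to the reaction under discussion.

Take the first reaction. Going in are `[H]/[N:11]=[CH:7]/[C:14](C)=[CH:6]/N` and `[H][H]`: a chain with nitrogen at both ends, and plain dihydrogen. N11 carries a hydrogen and is doubly bonded to C7. A single bond joins C7 to C14, which bears a methyl group and is doubly bonded to C6. C6 bears an amino group. The hydrogen molecule holds Ha and Hb.

The two hydrogen atoms part and go to opposite ends of the reacting chain. Ha-Hb breaks, C6-Hb forms at one end, and N11-Ha forms at the other. Ha ends on nitrogen and Hb ends on carbon. Two bonds form here and one breaks.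

Between those ends the double bonds shift. N11-C7 drops to a single bond, C14-C7 rises to a double bond, and C6-C14 drops to a single bond. Counted around the transition state, the reacting atoms Hb, Ha, N11, C7, C14 and C6 form a ring of six atoms.

The drawing ends with `C/[C:14](=[CH:7]/[NH2:11])[CH2:6]N`. An amino group built on N11 now sits on C7, where the double bond to nitrogen stood. C6 has become a methylene carbon with its amino group in place, and the methyl group remains on C14. The one double bond left in the chain lies between C14 and C7.

Each barrier is counted from the separated molecules; all stand at ωB97M-V/def2-TZVP on geometries from B3LYP-D3(BJ)/def2-SVP in the gas phase. Zero-point and thermal terms come from a frequency calculation at B3LYP-D3(BJ)/def2-SVP, at 298.15 K. From electronic energy to free energy, the first reaction's barrier in kcal/mol reads 30.9 (electronic energy), 33.6 (zero-point energy added), 31.3 (enthalpy), 41.7 (free energy, harmonic, 1 atm), 39.4 (free energy, low modes after Grimme, 1 M).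

Turning to the second reaction, `O[C:4](O)=[O:12]` and `N/[CH:2]=[CH:10]\O` go in. In the molecule with C4, that carbon holds two hydroxyl groups and a double bond to O12. In the other molecule, C2 bears an amino group, C10 bears a hydroxyl group, and a double bond joins C10 to C2.

Here C4-C10 forms and O12-C2 forms. C10-C2 drops to a single bond, and C4-O12 drops to a single bond. The reacting atoms C4, C10, C2 and O12 form a ring of four atoms at the transition state.

The drawing ends with `N[C@@H:2]1[O:12][C:4](O)(O)[C@@H:10]1O`. Its ring runs from C2 to O12, on to C4, on to C10 and back to C2, four atoms in all. C4 now holds two hydroxyl groups and two ring bonds, C2 keeps its amino group, and C10 keeps its hydroxyl group.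

The barrier of the second reaction, kind by kind, in kcal/mol: 29.1 (electronic energy), 29.4 (with zero-point energy), 28.6 (enthalpy), 41.9 (free energy, harmonic, 1 atm), 40.1 (free energy, low modes after Grimme, 1 M). From 1 atm to 1 M both free-energy barriers fall by 1.9 kcal/mol at 298.15 K (RT ln 24.46): in each reaction two molecules become one saddle point. What is left of the last step once the standard state is set aside, -0.4 in the first reaction and +0.1 kcal/mol in the second, is the low modes' treatment after Grimme.

The two drawings have a common frame. Each shows two new bonds, each turns a double bond into a single bond across the reacting atoms, and in each the amino groups stay on the carbons that hold them.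

The drawings also part in many ways. The reacting atoms close a ring of six atoms at the transition state of the first reaction and a ring of four atoms at the transition state of the second. The first drawing ends in an open chain, and the second ends in a ring. A methyl group appears in the first drawing and hydroxyl groups in the second, and oxygen stands in the second drawing and nowhere in the first. The first drawing has a bond that breaks outright, while the bonds that lose order in the second remain as single bonds.

The new bonds differ too. C6-Hb and N11-Ha each end at a hydrogen atom. C4-C10 joins carbon to carbon, and O12-C2 joins oxygen to carbon.

Across the two drawings, one or more of the bonds that form or break in the first reaction end at a hydrogen atom, in the second reaction none does; both start from two molecules and end as one; the two are paired because their electronic barriers lie within 5.0 kcal/mol, their heavy atoms within three, they share no molecule and are not of one class. The first reaction's barrier is the higher by 1.8 kcal/mol in electronic energy; in free energy (low modes after Grimme, 1 M) no more than 1.0 kcal/mol lies between the two. Zero-point energy changes the first reaction's barrier less the second's by +2.4, the step to enthalpy by -1.5, the step to free energy by -2.9 and the last step by -0.5 kcal/mol: -2.5 kcal/mol in all, from +1.8 kcal/mol in electronic energy to -0.7 kcal/mol in free energy (low modes after Grimme, 1 M); a plus raises the first reaction's barrier against the second's. The largest of the four parts is that of the step to free energy; that step leads in 42 of every 100 pairs of this kind (a hydrogen at the changing bonds in one reaction alone; both from two molecules to one) chosen as this one is, computed alike, in which one step leads at all; the step to free energy and zero-point energy pull against each other. Going from enthalpy to free energy (harmonic, 1 atm) moves the second reaction's barrier by +13.3 and the first reaction's by +10.4 kcal/mol: the second reaction's step is the higher by 2.9 kcal/mol. The first reaction: translation +8.3, rotation +0.9, vibrations +1.2 kcal/mol: together the step of +10.4 kcal/mol from enthalpy to free energy (harmonic, 1 atm). The second reaction's step from enthalpy to free energy (harmonic, 1 atm), +13.3 kcal/mol, by its parts: +10.8 from translation, +5.3 from rotation, -2.8 kcal/mol from vibrations. From the motion of whole molecules (translation and rotation) come 6.9 kcal/mol between the two steps, and 4.0 kcal/mol of that is taken back by the vibrations; in 82 of 100 pairs of this kind in which this step leads the larger of the two differences comes from the motion of whole molecules. In 67 of 100 pairs of this kind the zero-point step is the lower where a hydrogen is among the atoms whose bonds form or break; in this pair it is the other way round; here every pair of the kind is counted, whichever step leads, and only the two zero-point steps are compared.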